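`CO[C:4]1=[C:6](F)[CH2:9][S:1](=O)(=O)[CH2:8]1>>CO[C:4]([C:6](F)=[CH2:9])=[CH2:8].O=[S:1]=O`

`CO[C:4]1=[C:6](c2ccccn2)[CH2:9][S:1](=O)(=O)[CH2:8]1>>CO[C:4]([C:6](c1ccccn1)=[CH2:9])=[CH2:8].O=[S:1]=O`

As drawn, from left to right, either reaction is a cheletropic loss of sulfur dioxide from a 3-sulfolene to a diene.

What stays the same in the fluoro member and the 2-pyridyl member is the ring: five atoms, one sulfur and four carbons, with one carbon-carbon double bond in it. Going round from the sulfur, S1 is joined to the methylene carbon C8, then comes C4, then C6, then the methylene carbon C9, which closes back onto S1. S1 carries two doubly bonded oxygens and keeps them throughout. C4 and C6 share the ring double bond, and C4 carries a methoxy group in both molecules.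

Two bonds break and none forms: C9-S1 breaks, C8-S1 breaks, and the sulfur is lost from the ring with its two oxygens. That leaves an open chain of the four carbons, in which C9-C6 rises to a double bond, C4-C8 rises to a double bond and C6-C4 drops to a single bond.

The one group that is changed sits on C6: a fluorine atom in the fluoro member, and in the 2-pyridyl member a pyridine ring joined through the carbon next to its nitrogen. C6 has no bond to sulfur. It is an atom of the ring double bond, directly next to C9, which loses its bond to S1, and C4 stands between it and C8.

The products are sulfur dioxide and a diene with methylene ends at C8 and C9, the methoxy group on C4 and the changed group still on C6.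

Each structure is the one optimised in the gas phase, with the solvent model added by a single-point calculation; a barrier means, for both members, the height above the reactant at its lowest located minimum; which barrier is the lower is said only for gaps over 1.0 kcal/mol; electronic energy and the level B3LYP-D3(BJ)/def2-SVP apply to every barrier here.

The barriers in the gas phase are 19.5 kcal/mol for the fluoro member and 20.8 kcal/mol for the 2-pyridyl member; the gap is 1.3 kcal/mol, and the lower barrier is the fluoro member's.

The fluoro member comes to a barrier of 18.1 kcal/mol in a conductor-like polarizable continuum model of acetonitrile, the 2-pyridyl member to one of 21.6 kcal/mol, a gap of 3.5 kcal/mol with the fluoro member as the lower.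

The change from the gas phase to the conductor-like model of acetonitrile moves the fluoro member's barrier by -1.4 kcal/mol and the 2-pyridyl member's by +0.8 kcal/mol; the gap between the two, counted as the 2-pyridyl member's barrier less the fluoro member's, changes from +1.3 kcal/mol to +3.5 kcal/mol, by 2.2 kcal/mol.

For the 397 pairs counted in this class, which 293 reactions make up, a barrier's move has a median size of 0.9 kcal/mol, a gap's move one of 0.7 kcal/mol, and eight of ten gaps move by no more than 1.5 kcal/mol; among the 225 pairs with a called gap in the gas phase the order is the same in the conductor-like model of acetonitrile for 173, the other way round for 1 and too close to call for 51; this pair is among those counted.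

Should a further pair of this class come up, the gap in the gas phase stands for the gap in the conductor-like model of acetonitrile, give or take 1.5 kcal/mol in eight cases of ten; against a gap's 0.7 kcal/mol, a barrier's own median move is 0.9 kcal/mol: more, but not twice as much; how true the continuum model is lies outside these numbers.

Worked on this pair: a move of 2.2 kcal/mol, beyond the allowance of 1.5 kcal/mol; and the order stands: the lower barrier is the fluoro member's in the gas phase and in the conductor-like model of acetonitrile.

How often such an estimate holds was counted on some computed cases of the class; for further cases it may hold less often.

On the same geometries the more reliable ωB97M-V/def2-TZVP gives gas-phase barriers of 32.4 kcal/mol for the fluoro member and 34.2 kcal/mol for the 2-pyridyl member.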